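In `C[B:4](C)[CH2:5][C:3](c1ccc(C(F)(F)F)cc1)=[O:7]>>C[B:4](C)[O:7][C:3](c1ccc(C(F)(F)F)cc1)=[CH2:5]`, the bond to be made is B4-O7 and the bond to be broken is B4-C5. As drawn, from left to right, this step is a 1,3-shift of boron from carbon to oxygen in an alpha-boryl ketone. The reactant is an aryl ketone. Its carbonyl carbon, C3, holds a double bond to O7, a single bond to the methylene carbon C5, and a single bond to a benzene ring. That ring has six carbon atoms and carries a trifluoromethyl group para to its link to C3. C5 bears two hydrogens and is bonded to the boron atom B4 as well as to C3. B4 bears two methyl groups besides C5, which makes three carbon neighbours in all, and it carries no formal charge. The four reacting atoms run as an open chain in the reactant: B4, C5, C3, O7. Boron stands at one end of that chain in the reactant and is bonded to the atom at the other end in the product. Two further bonds between these four atoms change as drawn. C5-C3 rises to a double bond, and C3-O7 drops to a single bond. In the product, B4-O7 is the new bond, O7 links C3 to B4, and C5 is the methylene end of a carbon-carbon double bond. B4 now bears O7 and the two methyl groups. The aryl ring and its trifluoromethyl group stand on C3 in both molecules, and the two hydrogens stay on C5. Reactant and product are neutral isomers. The geometries come from B3LYP-D3(BJ)/def2-SVP; the barriers, electronic energies in the gas phase, count from the reactant at its lowest located minimum. This step's barrier is 9.7 kcal/mol at B3LYP-D3(BJ)/def2-SVP and 8.9 kcal/mol at ωB97M-V/def2-TZVP: it moves by -0.8 kcal/mol. Its class, 41 steps computed alike, has a median of -1.8 kcal/mol for that change, with eight of ten from -2.7 kcal/mol to -0.8 kcal/mol: this step lies at the upper edge of that span. Add the class's median to a barrier at B3LYP-D3(BJ)/def2-SVP: in eight of ten or more of these steps the sum lay within 1.0 kcal/mol of the barrier at ωB97M-V/def2-TZVP; on a next step of the class allow for as much. This step's own sum, 7.9 kcal/mol, misses its barrier at ωB97M-V/def2-TZVP by 1.0 kcal/mol: within the allowance; taken as it is, the barrier at B3LYP-D3(BJ)/def2-SVP misses that at ωB97M-V/def2-TZVP by 0.8 kcal/mol; this step is itself among the 41 steps counted.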